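In `N#[C:3][O:2][C:7](O)=[CH2:1]` the carbon C7 carries three neighbours: a hydroxyl group, the terminal methylene carbon C1 through a double bond, and the oxygen O2 through a single bond. O2 in turn bears the cyano group, whose carbon C3 is triply bound to nitrogen. In the product `N#[C:3][CH2:1][C:7](O)=[O:2]` the same cyano group sits on C1, and C7 is the carbon of a carboxylic acid. Reading one structure against the other, C1-C3 forms and O2-C3 breaks. C7-O2 rises to a double bond, and C7-C1 drops to a single bond. The cyano group thus moves across the three-atom unit made of O2, C7 and C1, and the reacting atoms C1, C7, O2 and C3 form a ring of four atoms at the transition state.

The forecaster reasoned that the two oxygen substituents on C7 push electron density toward C1 and make it an internal nucleophile. The forecaster judged C3 to be strongly electrophilic, so attack of C1 on C3 should be attractive. The forecaster pictured O2 as a leaving group whose lone pairs would build the new carbonyl with C7 while it departs. From this it was expected that C1-C3 would change before O2-C3. The forecaster argued that a strong driving force toward the acid would pull the transition state toward the reactant side, but that the four-membered geometry would keep it central. A four-centre shift was expected to be costly owing to poor overlap at the migrating carbon, and the forecaster thought that the polarity of the partners would take something off that cost. The forecaster expected a single stage through one transition state.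

Following the path needs two conventions. For the energies, barriers are counted from the minimum at the reactant end of the path; unless something else is named they are given in electronic energy, in the gas phase, at B3LYP-D3(BJ)/def2-SVP. For the bonds, by bond order is meant the Wiberg bond order in the IAO basis, by charge the IAO charge.

The place to look near the reactant end is the gap between C1 and C3 and the link from O2 to the cyano carbon: at 5% of the stretch of the path in which the bonds change the electronic energy at B3LYP-D3(BJ)/def2-SVP in the gas phase is 26.2 kcal/mol above the minimum at the reactant end of the path, with C1-C3 at 2.23 Å (bond order 0.07), O2-C3 at 1.34 Å (1.06). What comes next is the top of the profile. In the calculation, the transition state lies at 39% of the stretch of the path in which the bonds change. The climb to it comes out as a 49.3 kcal/mol barrier in electronic energy above the minimum at the reactant end of the path at B3LYP-D3(BJ)/def2-SVP in the gas phase. A single-point energy on the same geometries gives a 48.9 kcal/mol barrier in electronic energy above the minimum at the reactant end of the path at ωB97M-V/def2-TZVP//B3LYP-D3(BJ)/def2-SVP in the gas phase. Set against this height, the blind forecast of 34.0 kcal/mol for the barrier in electronic energy above the minimum at the reactant end of the path at B3LYP-D3(BJ)/def2-SVP in the gas phase was 15.3 kcal/mol too low. As to the place of the saddle point, the blind forecast that the transition state would be central holds: judged by how far the bond changes have come, the transition state is central.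

How do the two bonds at C3 share the path? For the new bond, C1-C3 reaches half of its change at 41% of the stretch of the path in which the bonds change. For the old one, O2-C3 reaches half of its change at 49% of that stretch. Turning to the sequence: the blind forecast that C1-C3 would change before O2-C3 along the path has the numbers leaning in its favour: they put C1-C3 ahead, though not by enough on every measure for a firm call.

Beyond the saddle point the same two distances are the ones to watch, now at the product end, where the cyano group stands on the methylene carbon: at 99% of the stretch of the path in which the bonds change the electronic energy at B3LYP-D3(BJ)/def2-SVP in the gas phase is 13.5 kcal/mol below the minimum at the reactant end of the path, with C1-C3 at 1.53 Å (bond order 1.01), O2-C3 at 2.05 Å (0.07). The blind forecast that the path would run in one stage holds: the path runs in one stage.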